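Start with the drawing, as I would at the bench. The starting bicycle is `c1cncc([C:9]2=[CH:5][C@@H:7]3O[C@H:6]2[CH:3]=[CH:8]3)c1`. Its two bridgehead carbons, C6 and C7, are tied together by three bridges. One bridge is a lone oxygen. One is a plain alkene made of C3 and C8, carrying only hydrogens. The third is an alkene made of C9 and C5, with a pyridine ring on C9 and a hydrogen on C5. C9 sits next to C6, and C5 sits next to C7. On the other bridge, C3 sits next to C6 and C8 next to C7.

Two ways of taking this skeleton apart can be read straight off that drawing. Each removes one carbon bridge and leaves the oxygen with the other. In path 1, C6-C9 and C7-C5 break: `c1cncc([C:9]2=[CH:5][C@@H:7]3O[C@H:6]2[CH:3]=[CH:8]3)c1>>o1[cH:6][cH:3][cH:8][cH:7]1.c1cncc([C:9]#[CH:5])c1`. The bridge with the pyridine ring leaves as an alkyne, and the oxygen stays with the plain bridge as furan. In path 2, C6-C3 and C7-C8 break: `c1cncc([C:9]2=[CH:5][C@H:7]3O[C@@H:6]2[CH:3]=[CH:8]3)c1>>[CH:8]#[CH:3].c1cncc(-[c:9]2[cH:6]o[cH:7][cH:5]2)c1`. The plain bridge leaves as acetylene, and the pyridine ring stays on C9, now part of a furan ring. The bicycles drawn for the two paths are mirror images, but either enantiomer can take either path.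

The forecaster reasoned that both paths would share the gain of forming a furan, and it thought that the pyridine ring would make the difference. The forecaster argued that the ring should help path 1 because it could conjugate with the developing triple bond as C6-C9 stretched. The forecaster judged that any help to path 2 would be smaller, and it reasoned that acetylene would get no help from a substituent. The forecaster expected that path 1 would have the lower barrier.

Unless something else is named, an energy here is an electronic energy at ωB97M-V/def2-TZVP on geometries from B3LYP-D3(BJ)/def2-SVP in the gas phase, and a barrier is counted from the reactant at its lowest located minimum. On the two barriers, the blind forecast that path 1 would have the lower barrier does not hold: the barrier in electronic energy above the reactant at its lowest located minimum at ωB97M-V/def2-TZVP//B3LYP-D3(BJ)/def2-SVP in the gas phase on path 1, 41.9 kcal/mol, and that on path 2, 41.8 kcal/mol, are about the same. Written as a gap, the barrier in electronic energy above the reactant at its lowest located minimum at ωB97M-V/def2-TZVP//B3LYP-D3(BJ)/def2-SVP in the gas phase of path 2 and that of path 1 lie 0.1 kcal/mol apart, which counts as about the same. Path 2 and path 1 lie too close to name a winner.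

With both barriers in hand, the next thing I want to see is what each transition state looks like. Bond orders are Wiberg bond orders in the IAO basis and charges are IAO charges, at B3LYP-D3(BJ)/def2-SVP. The transition state is central in both paths. Two further measures put the paths side by side: the two paths are about the same in the mean share of their change in bond order that the two breaking bonds have made, the charge on C6 and the charge on C7, all at the transition state.

The differences lie elsewhere. A fragmentation that breaks two bonds raises the question of how evenly the pair moves. The synchronicity at the transition state of path 2, 0.95, is larger than that at the transition state of path 1, 0.80. Path 1 lets us name the bond in front: at the transition state of path 1, C6-C9 is further along than C7-C5.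

Now the carbons of the bridge that leaves. Path 1 has C5 with a charge of -0.21 e at the transition state of path 1 and C9 with a charge of -0.06 e. Path 2 has C8 with a charge of -0.22 e at the transition state of path 2 and C3 with a charge of -0.21 e.

The end points differ as well: furan and the pyridine alkyne on one side, acetylene and the furan bearing the pyridine ring on the other. The reaction energy in electronic energy between the separate, relaxed molecules of the two sides at ωB97M-V/def2-TZVP//B3LYP-D3(BJ)/def2-SVP in the gas phase on path 2, 16.3 kcal/mol, is higher than that on path 1, 14.2 kcal/mol. A second pair of barriers is there to read beside the first: the barrier in electronic energy above the reactant at its lowest located minimum at B3LYP-D3(BJ)/def2-SVP in the gas phase on path 1, 35.0 kcal/mol, is lower than that on path 2, 37.0 kcal/mol.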